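What comes to mind on seeing `C[Si](C)(C)[C:6]1=[CH:3][C:5](=O)[C:9]1(C)C>>C[Si](C)(C)[C:6](=[C:9](C)C)[CH:3]=[C:5]=O`?

The forecaster thought of a ring that would open in a single event, with no intermediate on the way.

The drawn reactant is a four-membered ring of C6, C3, C5 and C9. C5 carries the carbonyl oxygen, C9 carries two methyl groups, and C6 carries the trimethylsilyl group. Across the arrow C5-C9 breaks, C5-C3 rises to a double bond, C6-C9 rises to a double bond, and C3-C6 drops to a single bond.

As drawn, from left to right, this step is an electrocyclic ring opening of a cyclobutenone to a vinylketene.

How high should the barrier be? The forecaster reasoned that the ring would have to twist for the breaking bond to overlap with the pi system, and that this would cost energy even in the bare ring. The two methyl groups on C9 were expected to push the barrier down, since they would end up on a tetrasubstituted alkene. The trimethylsilyl group on C6 should have only a small effect, perhaps a slight lowering. The carbonyl at C5 was thought to ease the opening, since the forming ketene should lie low in energy relative to the ring. The forecaster concluded that the barrier should lie somewhat below that of the unsubstituted cyclobutenone.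

What should the transition state look like? The forecaster reasoned that an opening without an intermediate should make the transition state central, roughly midway along the path. It expected C5-C9 to be stretched there like a sigma bond caught midway through breaking.

How high is the barrier, then? Barriers are counted from the minimum at the reactant end of the path; unless something else is named they are given in electronic energy, in the gas phase, at ωB97M-V/def2-TZVP//B3LYP-D3(BJ)/def2-SVP. For this opening the calculation gives a barrier in electronic energy above the minimum at the reactant end of the path at ωB97M-V/def2-TZVP//B3LYP-D3(BJ)/def2-SVP in the gas phase that comes to 33.2 kcal/mol. The blind forecast of 26.0 kcal/mol for the barrier in electronic energy above the minimum at the reactant end of the path at ωB97M-V/def2-TZVP//B3LYP-D3(BJ)/def2-SVP in the gas phase came out 7.2 kcal/mol too low. The step as a whole comes with a reaction energy in electronic energy between the minima at the two ends of the path at ωB97M-V/def2-TZVP//B3LYP-D3(BJ)/def2-SVP in the gas phase that comes to 3.1 kcal/mol. At this level the ketene lies above the ring, higher than the forecaster had guessed.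

What length does C5-C9 reach at the saddle point? The optimised structures have C5-C9 measuring 1.57 Å at the reactant end of the path and then C5-C9 measuring 2.11 Å at the transition state. The forecast of 2.12 Å for C5-C9 came out 0.01 Å too long, which counts as a hit.

What of the charge at the two ends of that bond? The charges are IAO charges and the bond orders are of Wiberg's kind, in the IAO basis, at B3LYP-D3(BJ)/def2-SVP. The calculation places 0.37 e on C5 at the reactant end of the path and then 0.38 e on C5 at the transition state. On the other end of the bond stand 0.01 e on C9 at the reactant end of the path and then -0.03 e on C9 at the transition state.

How far have the bonds come at the saddle point? The breaking bond shows a C5-C9 bond order of 0.40, and C5-C9 has covered 59% of the way to its product bond order. The bonds that change order show a C5-C3 bond order of 1.36, a C6-C9 bond order of 1.31 and a C3-C6 bond order of 1.39. Along the path the bonds change in one stage. The blind forecast that the transition state would be central holds: the saddle point is central.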